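How high is the barrier of this step, and which of the numbers one could quote does that word mean?

Start with what is drawn: `CC(C)CC[CH2:2][C:5](=O)[N:6]=[N+:4]=[N-:7]>>CC(C)CC[CH2:2][N:6]=[C:5]=O.[N:4]#[N:7]`. On the left, C5 carries the carbonyl oxygen, the methylene carbon C2 and the nitrogen N6. C2 is the end of a saturated, branched alkyl chain. N6 belongs to the azide group, where it is bonded to N4, and N4 is bonded to N7. Now read across the arrow. The C2-C5 bond breaks, the N6-N4 bond breaks and the C2-N6 bond forms, so the chain ends up on nitrogen and N4 and N7 leave as dinitrogen. In the same step, C5-N6 rises to a double bond.

The step drawn here, read from left to right, is a Curtius rearrangement.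

From the structures alone, one would expect the barrier to depend on how well C2 migrates. The forecaster reasoned that a primary alkyl carbon would bear the electron-deficient bridging position less well than an aryl group. It reasoned that the barrier should sit toward the upper end for acyl azides. The forecaster thought the remote saturated chain should change little. It argued that the carbonyl oxygen and the developing carbon-nitrogen double bond should help. For the overall energy, the forecaster reasoned that a high-energy azide unit would give way to a stable isocyanate and the strong triple bond of dinitrogen. It expected the step to run strongly downhill.

Any number needs a convention, so let us fix one. The level is ωB97M-V/def2-TZVP//B3LYP-D3(BJ)/def2-SVP in the gas phase and the energies are given in electronic energy, unless something else is named; a barrier is counted from the reactant at its lowest located minimum.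

For this step the calculation finds a barrier of 27.2 kcal/mol in electronic energy above the reactant at its lowest located minimum at ωB97M-V/def2-TZVP//B3LYP-D3(BJ)/def2-SVP in the gas phase.

The blind forecast of 28.0 kcal/mol for the barrier in electronic energy above the reactant at its lowest located minimum at ωB97M-V/def2-TZVP//B3LYP-D3(BJ)/def2-SVP in the gas phase was 0.8 kcal/mol too high, which counts as a hit.

That is one number for one saddle point, and you can now see what it depends on. Hold the geometries fixed and change only the method that supplies the energy.

Keeping the structures of the saddle point and of the minima on both sides as B3LYP-D3(BJ)/def2-SVP gave them, the barrier in electronic energy above the reactant at its lowest located minimum in the gas phase is 35.8 kcal/mol at B3LYP-D3(BJ)/def2-SVP, 29.9 kcal/mol at B3LYP-D3(BJ)/def2-TZVP, 29.5 kcal/mol at M06-2X/6-311+G(d,p), 38.4 kcal/mol at ωB97X-D/def2-SVP and 27.2 kcal/mol at ωB97M-V/def2-TZVP.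

Each of these can also be read as a shift from the level that produced the geometries.

In electronic energy in the gas phase, the change from B3LYP-D3(BJ)/def2-SVP to B3LYP-D3(BJ)/def2-TZVP//B3LYP-D3(BJ)/def2-SVP lowers the barrier, counted from the reactant at its lowest located minimum, by 5.9 kcal/mol.

Likewise, in electronic energy in the gas phase, the change from B3LYP-D3(BJ)/def2-SVP to M06-2X/6-311+G(d,p)//B3LYP-D3(BJ)/def2-SVP lowers the barrier, counted from the reactant at its lowest located minimum, by 6.3 kcal/mol.

The remaining level goes the other way.

In electronic energy in the gas phase, the change from B3LYP-D3(BJ)/def2-SVP to ωB97X-D/def2-SVP//B3LYP-D3(BJ)/def2-SVP raises the barrier, counted from the reactant at its lowest located minimum, by 2.6 kcal/mol.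

The last thing to vary here is the surroundings of the molecule, and four continuum models are available for that.

Going from the gas phase to a conductor-like polarizable continuum model of acetonitrile at B3LYP-D3(BJ)/def2-SVP, in electronic energy, lowers the barrier, counted from the reactant at its lowest located minimum, by 1.3 kcal/mol.

Next, going from the gas phase to the SMD (solvation model based on density) continuum model of acetonitrile at B3LYP-D3(BJ)/def2-SVP, in electronic energy, moves the barrier, counted from the reactant at its lowest located minimum, by 0.9 kcal/mol, which counts as about the same.

Then, going from the gas phase to a conductor-like polarizable continuum model of toluene at B3LYP-D3(BJ)/def2-SVP, in electronic energy, moves the barrier, counted from the reactant at its lowest located minimum, by 0.8 kcal/mol, which counts as about the same.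

Finally, going from the gas phase to the SMD (solvation model based on density) continuum model of toluene at B3LYP-D3(BJ)/def2-SVP, in electronic energy, moves the barrier, counted from the reactant at its lowest located minimum, by 0.4 kcal/mol, which counts as about the same.

That leaves the question of where the step leads. Beyond the saddle point, the path ends with the isocyanate and dinitrogen still side by side.

Here the calculation arrives at a reaction energy of -53.7 kcal/mol in electronic energy between the minima at the two ends of the path at ωB97M-V/def2-TZVP//B3LYP-D3(BJ)/def2-SVP in the gas phase.

Beside it stands a reaction energy of -46.4 kcal/mol in electronic energy between the minima at the two ends of the path at B3LYP-D3(BJ)/def2-SVP in the gas phase.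

The two products can also be taken apart and each one relaxed on its own.

That comparison comes to a reaction energy of -52.0 kcal/mol in electronic energy between the separate, relaxed molecules of the two sides at ωB97M-V/def2-TZVP//B3LYP-D3(BJ)/def2-SVP in the gas phase.

The blind forecast of -42.0 kcal/mol for the reaction energy in electronic energy between the separate, relaxed molecules of the two sides at ωB97M-V/def2-TZVP//B3LYP-D3(BJ)/def2-SVP in the gas phase was 10.0 kcal/mol too high.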